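Before the forecaster lay the structures, the bonds that change, the level and the medium. No number of the calculation lay there. The step as drawn is `CC[N+:9](=[CH2:3])[O-:8].CO[C:7](C)=[CH2:4]>>CC[N:9]1[CH2:3][C@@:7](C)(OC)[CH2:4][O:8]1`.

The step drawn here, read from left to right, is a 1,3-dipolar cycloaddition of a nitrone to an alkene.

Partner A is `[CH2:3]=[N+:9]([O-:8])CC`, which bears C3, O8 and N9, and partner B is `[CH2:4]=[C:7](C)OC`, which bears C4 and C7.

What does the drawing show? In partner A, N9 carries an ethyl group, a double bond to C3 and a single bond to O8. N9 bears the positive formal charge and O8 the negative one. In partner B, C7 carries a methyl group and a methoxy group, and its double bond runs to C4, a bare methylene end. C3-C7 forms and O8-C4 forms. C3-N9 drops to a single bond, and C7-C4 drops to a single bond. The product is a ring of five atoms: N9, C3, C7, C4 and O8.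

How high should the climb be? The forecaster reasoned that the polarity of the partners would normally send the oxygen end to the substituted carbon. It thought that the pairing of C3 with C7 was the poorer electronic choice and that it would build a quaternary centre at that contact. For that reason the barrier was expected to lie somewhat above that of a better paired reaction.

What should the forming bonds look like? The forecaster reasoned that the groups on C7 should leave C3-C7 the longer and less developed bond. It expected O8-C4 to be the more advanced bond at the small terminal methylene.

And where on the path should the transition state stand? The forecaster reasoned that both bonds would still be distant from their final values. It thought that the reactants would already be clearly distorted toward the ring. From these points the forecaster concluded that the transition state would be central.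

Now to the energies of the calculation. Unless something else is named, an energy here is an electronic energy at ωB97M-V/def2-TZVP on geometries from B3LYP-D3(BJ)/def2-SVP in the gas phase and a barrier is counted from the separated molecules. On the geometries optimised at B3LYP-D3(BJ)/def2-SVP, the saddle point's and those of the minima on both sides, the barrier in electronic energy above the separated molecules in the gas phase comes to 16.1 kcal/mol at B3LYP-D3(BJ)/def2-SVP, 20.4 kcal/mol at M06-2X/6-311+G(d,p), 17.1 kcal/mol at M06-2X/6-31G(d), 20.1 kcal/mol at PBE0-D3(BJ)/def2-TZVP and 21.7 kcal/mol at ωB97M-V/def2-TZVP. The blind forecast of 18.0 kcal/mol for the barrier in electronic energy above the separated molecules at ωB97M-V/def2-TZVP//B3LYP-D3(BJ)/def2-SVP in the gas phase turned out 3.7 kcal/mol too low.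

How does the barrier divide between the partners? The 15.7 kcal/mol of electronic energy to distort partner A, the 18.3 kcal/mol of electronic energy to distort partner B and the electronic interaction energy of -17.9 kcal/mol between them add up to the barrier of 16.1 kcal/mol in electronic energy above the separated molecules at B3LYP-D3(BJ)/def2-SVP in the gas phase. On the distortion side, the electronic distortion energy of partner B at B3LYP-D3(BJ)/def2-SVP in the gas phase, 18.3 kcal/mol, is larger than that of partner A, 15.7 kcal/mol.

Which orbital pairing lies closer? The gap from the HOMO of partner A to the LUMO of partner B at B3LYP-D3(BJ)/def2-SVP, 6.9 eV, is larger than the gap from the HOMO of partner B to the LUMO of partner A at B3LYP-D3(BJ)/def2-SVP, 5.3 eV.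

What does the medium do to the barrier? At B3LYP-D3(BJ)/def2-SVP, in electronic energy, the SMD (solvation model based on density) continuum model of toluene in place of the gas phase raises the barrier, counted from the separated molecules, by 1.8 kcal/mol. Likewise, at B3LYP-D3(BJ)/def2-SVP, in electronic energy, the SMD (solvation model based on density) continuum model of acetonitrile in place of the gas phase raises the barrier, counted from the separated molecules, by 3.1 kcal/mol.

How does the step end in energy? Between the two sides lies a -26.7 kcal/mol reaction energy in electronic energy between the separate, relaxed molecules of the two sides at ωB97M-V/def2-TZVP//B3LYP-D3(BJ)/def2-SVP in the gas phase.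

How many stages does the path have? The path has a single stage.

What of the two forming bonds at the saddle point? The optimised structure has C3-C7 at 2.10 Å at the transition state. The forecast of 2.30 Å for C3-C7 turned out 0.20 Å too long.

At the oxygen end of the ring the calculation places O8-C4 at 2.14 Å. The forecast of 2.05 Å for O8-C4 turned out 0.09 Å too short, which counts as a hit.

How far has the step come at that point? Charges are IAO charges and bond orders are Wiberg bond orders in the IAO basis, at B3LYP-D3(BJ)/def2-SVP. The bonds in the making stand at C3-C7 with a bond order of 0.41 at the transition state and O8-C4 with a bond order of 0.36. Beside them stand C3-N9 with a bond order of 1.35, C7-C4 with a bond order of 1.47 and N9-O8 with a bond order of 1.23. For scale, the finished ring has C3-C7 at 1.55 Å at the product end of the path and O8-C4 at 1.43 Å. C3-C7 has covered 43% of the way to its product bond order at the transition state, and O8-C4 has covered 37% of the way to its product bond order. The forecast that O8-C4 would be the more advanced bond does not hold: by this measure C3-C7 is ahead. The two forming bonds have made 40% of their change in bond order on average. The blind forecast that the transition state would be central does not hold: this is an early transition state.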